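Which bonds have to be made and broken in `F[C:2]F.C[C:8](C)=[CH:4]C=O>>C[C:8]1(C)[C:2](F)(F)[C@H:4]1C=O`?

As drawn, from left to right, this step is an addition of a singlet carbene to an alkene (cyclopropanation).

C2-C8 forms and C2-C4 forms, and both new bonds end at the same carbon, C2. Between the other two reacting atoms, the double bond C8-C4 drops to a single bond; as drawn, no two atoms part entirely.

What are the molecules on the left? `F[C]F` is difluorocarbene, a neutral molecule of one carbon and two fluorine atoms. `CC(C)=CC=O` is an aldehyde with a carbon-carbon double bond next to its carbonyl group.

What sits at the reacting atoms? C2 carries both fluorine atoms, C8 carries two methyl groups, and C4 carries one hydrogen and the aldehyde group.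

What stands on the right? There is one molecule, `CC1(C)[C@H](C=O)C1(F)F`, a cyclopropane with a three-membered carbon ring. The drawing marks its ring carbon with the aldehyde group as a stereocentre.

Geometries, harmonic frequencies and energies are all computed at B3LYP-D3(BJ)/def2-SVP in the gas phase; the class is one in which two molecules become one; each reaction energy is the difference between the separate, relaxed molecules of the two sides: what the product side has, less what the reactant side has; each species counts as an ideal gas at 1 atm, 298.15 K.

This step's reaction energy is -51.3 kcal/mol in electronic energy and -34.5 kcal/mol in free energy: a correction of +16.8 kcal/mol.

Two molecules end as one, so free motion has turned into vibration: the entropy term alone comes to +14.0 kcal/mol; the rest of the correction, +2.8 kcal/mol, is zero-point energy and thermal enthalpy.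

Class aside, over 22,021 computed steps in which two molecules become one, none larger than 28 non-hydrogen atoms, the corrections centre on a median of +18.1 kcal/mol, with four in five between +16.1 kcal/mol and +19.7 kcal/mol; for a similar step of a class not counted here: add 18.1 kcal/mol to its electronic reaction energy; margin 2.0 kcal/mol. That count is mostly of cycloadditions, though, and a whole class of any kind can lie outside its margin, often at about 15 kcal/mol.

Set apart as this class, 134 counted steps show a median correction of +16.7 kcal/mol, with +16.1 kcal/mol to +17.2 kcal/mol for four in five; this step's own correction lies inside that range.

The class's rule gives a further step's reaction energy in free energy as its electronic reaction energy plus 16.7 kcal/mol, give or take 0.6 kcal/mol (how far that range reaches from its median); both margins are on the correction between the two kinds of energy, neither on the level's own error.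

On this step, by the count of molecules alone, -51.3 kcal/mol plus 18.1 kcal/mol gives -33.2 kcal/mol, 1.3 kcal/mol from the computed -34.5 kcal/mol: inside the count's margin of 2.0 kcal/mol.

Worked with the class's median, -51.3 kcal/mol plus 16.7 kcal/mol comes to -34.6 kcal/mol, 0.1 kcal/mol from the computed -34.5 kcal/mol, inside the class's margin of 0.6 kcal/mol; the nearer estimate is the class's.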